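`C[C:3](=O)[O:4]/[C:2](C)=[CH:6]\[C:7](C)=[N:1]\c1ccoc1>>C[C:3](=O)[N:1](c1ccoc1)/[C:7](C)=[CH:6]\[C:2](C)=[O:4]`

`CC/[N:1]=[C:7](C)/[CH:6]=[C:2](/C)[O:4][C:3](C)=O>>CC[N:1](/[C:7](C)=[CH:6]\[C:2](C)=[O:4])[C:3](C)=O`

Each of the two reactions drawn here, read from left to right, is a 1,5-shift of an acyl group from oxygen to nitrogen.

Same in both: a five-atom chain runs O4, C2, C6, C7, N1, with a methyl group on C2 and another on C7 and one hydrogen on C6. An acetyl group sits on O4, with C3 as its carbonyl carbon. Each reactant is therefore an enol ester at one end, with the C2=C6 double bond, and an imine at the other, with the double bond between C7 and N1.

The bonds as drawn, for both reactions: N1-C3 forms and O4-C3 breaks. Along the chain, C2-O4 rises to a double bond, C7-C6 rises to a double bond, C6-C2 drops to a single bond and N1-C7 drops to a single bond.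

The one change is the group on N1: a 3-furyl group in the 3-furyl member, an ethyl group in the ethyl member. In both it is bonded directly to N1, an atom that gains a bond in the reaction. The furan ring has five atoms, four carbons and one oxygen, and it is attached through a carbon that is not next to the ring oxygen. The ethyl group is attached through its methylene carbon. No bond inside either group forms or breaks.

Each product has a ketone at C2, with O4 as its oxygen. N1 is now an amide nitrogen bonded to C3, C7 and the varied group.

A barrier means, for both members, the height above the reactant at its lowest located minimum; at 1.0 kcal/mol or less a gap counts as too close to call; one set of geometries, from B3LYP-D3(BJ)/def2-SVP, serves both kinds of energy, and the harmonic frequencies come from there too; every barrier below is computed at B3LYP-D3(BJ)/def2-SVP in the gas phase; for the free energies every molecule counts as an ideal gas at 1 atm and 298.15 K.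

In electronic energy, the 3-furyl member has a barrier of 7.2 kcal/mol and the ethyl member one of 5.4 kcal/mol: the two lie 1.8 kcal/mol apart, and the ethyl member has the lower barrier.

The barriers in free energy are 8.1 kcal/mol for the 3-furyl member and 8.2 kcal/mol for the ethyl member; with 0.1 kcal/mol between the two, the barriers are too close to call.

The change from electronic energy to free energy moves the 3-furyl member's barrier by +0.9 kcal/mol and the ethyl member's by +2.8 kcal/mol; the gap between the two, counted as the ethyl member's barrier less the 3-furyl member's, changes from -1.8 kcal/mol to +0.1 kcal/mol, by 1.9 kcal/mol.

Over 171 counted pairs, made of 150 reactions of this class, a gap moves by 0.4 kcal/mol in the median where a barrier moves by 2.2 kcal/mol (sizes alone), and by 1.0 kcal/mol or less in eight pairs of ten; among the 103 pairs with a called gap in electronic energy the order is the same in free energy for 92, the other way round for none and too close to call for 11; this pair is among those counted.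

Should a further pair of this class come up, the gap in free energy is usually found within 1.0 kcal/mol of the gap in electronic energy; the barriers themselves move at least twice as far: 2.2 kcal/mol in the median against 0.4 kcal/mol; how true the harmonic treatment is lies outside these numbers.

With 1.9 kcal/mol, the move of this pair's gap lies beyond the allowance of 1.0 kcal/mol; the ethyl member has the lower barrier in electronic energy; in free energy the two are too close to call.

How often such an estimate holds was counted on some computed cases of the class; for further cases it may hold less often.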